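Notes to self on `o1[cH:7][cH:3][cH:8][cH:9]1.O=C1C=C(F)C(=O)[CH:6]=[CH:4]1>>O=C1C=C(F)C(=O)[C@@H:6]2[C@H:9]3O[C@H:7]([CH:3]=[CH:8]3)[C@H:4]12`. Start with what is drawn. The diene `[cH:8]1[cH:3][cH:7]o[cH:9]1` is a five-membered ring with one oxygen; C7 and C9 are the two carbons next to that oxygen, C3 and C8 sit between them. The other partner, `O=C1[CH:4]=[CH:6]C(=O)C(F)=C1`, is a six-membered ring with two carbonyl groups and two ring double bonds. One of these double bonds carries the fluorine. The reacting one, C4-C6, carries only hydrogens, and each of its carbons is bonded to a carbonyl carbon; the carbonyl next to C6 is the one that also neighbours the fluorinated carbon.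

Bond bookkeeping from the drawing: C7-C4 forms and C9-C6 forms. C7-C3 drops to a single bond, and C8-C9 drops to a single bond. C3-C8 rises to a double bond. C4-C6 drops to a single bond. In the product `O=C1C=C(F)C(=O)[C@H:6]2[C@@H:4]1[C@H:7]1[CH:3]=[CH:8][C@@H:9]2O1` the oxygen bridges C7 and C9, and the fluorinated double bond is left as it was. At the saddle point the reacting atoms form a ring of six atoms, and the shape is endo.

Geometries of the saddle point and of the minima on both sides come from B3LYP-D3(BJ)/def2-SVP in the gas phase; every other level below is a single point on them. Convention for what comes next: barriers are counted from the separated molecules; unless something else is named they are given in electronic energy, in the gas phase, at B3LYP-D3(BJ)/def2-SVP.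

How high is the climb at the geometry's own level, and what does the product side give? For the climb the calculation finds an 11.6 kcal/mol barrier in electronic energy above the separated molecules at B3LYP-D3(BJ)/def2-SVP in the gas phase. For the product side it comes out as a -7.1 kcal/mol reaction energy in electronic energy between the separate, relaxed molecules of the two sides at B3LYP-D3(BJ)/def2-SVP in the gas phase.

What do the other levels make of the same saddle point? Going by names, I keep the dispersion-corrected level and swap the basis set. That single point yields a 10.4 kcal/mol barrier in electronic energy above the separated molecules at B3LYP-D3(BJ)/6-31G(d)//B3LYP-D3(BJ)/def2-SVP in the gas phase, with a -8.8 kcal/mol reaction energy in electronic energy between the separate, relaxed molecules of the two sides at B3LYP-D3(BJ)/6-31G(d)//B3LYP-D3(BJ)/def2-SVP in the gas phase. As a shift: set against B3LYP-D3(BJ)/def2-SVP, B3LYP-D3(BJ)/6-31G(d)//B3LYP-D3(BJ)/def2-SVP lowers the barrier, counted from the separated molecules, by 1.1 kcal/mol, both in electronic energy in the gas phase.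

Next in line is the level whose name has that basis set and carries no dispersion label. Here the numbers are a 20.4 kcal/mol barrier in electronic energy above the separated molecules at B3LYP/6-31G(d)//B3LYP-D3(BJ)/def2-SVP in the gas phase and a 0.6 kcal/mol reaction energy in electronic energy between the separate, relaxed molecules of the two sides at B3LYP/6-31G(d)//B3LYP-D3(BJ)/def2-SVP in the gas phase. Put as a shift, set against B3LYP-D3(BJ)/def2-SVP, B3LYP/6-31G(d)//B3LYP-D3(BJ)/def2-SVP raises the barrier, counted from the separated molecules, by 8.9 kcal/mol, both in electronic energy in the gas phase.

The remaining level changes both parts of the name. Its single point has an 11.3 kcal/mol barrier in electronic energy above the separated molecules at M06-2X/6-311+G(d,p)//B3LYP-D3(BJ)/def2-SVP in the gas phase, alongside a -11.7 kcal/mol reaction energy in electronic energy between the separate, relaxed molecules of the two sides at M06-2X/6-311+G(d,p)//B3LYP-D3(BJ)/def2-SVP in the gas phase. For the shift, set against B3LYP-D3(BJ)/def2-SVP, M06-2X/6-311+G(d,p)//B3LYP-D3(BJ)/def2-SVP moves the barrier, counted from the separated molecules, by 0.3 kcal/mol, which counts as about the same, both in electronic energy in the gas phase.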